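`C[C:9](C)=[N+:4]=[N-:1].CCO[CH:5]=[C:6](C)C`

Each reaction starts from the same diazo compound, `C[C:9](C)=[N+:4]=[N-:1]`, whose carbon C9 carries two methyl groups. Its partner is an alkene with two methyl groups on C6. The double bond runs from C6 to C5, and C5 carries one hydrogen and the group that varies. In the ethoxy member the alkene is `CCO[CH:5]=[C:6](C)C`, with the oxygen of the ethoxy group bonded directly to C5. In the cyanomethyl member it is `C[C:6](C)=[CH:5]CC#N`, with a saturated carbon between C5 and the cyano group. The ethoxy case as drawn is `C[C:9](C)=[N+:4]=[N-:1].CCO[CH:5]=[C:6](C)C>>CCO[C@@H:5]1[N:1]=[N:4][C:9](C)(C)[C:6]1(C)C`. The bonds C9-C6 and N1-C5 form, a ring of five atoms closes, and the group that varies sits on C5, an atom that gains a bond.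

What should this one change do to the barrier? The forecaster reasoned that the diazo compound would be an electron-rich partner feeding its filled orbital into the empty orbital of the alkene. It thought that the inductive pull of the cyanomethyl group would lower that empty orbital. The forecaster expected the oxygen lone pair of the ethoxy group to push that orbital up and weaken the interaction. The forecaster expected the cyanomethyl member to have the lower barrier and guessed a size for the gap.

Here the level is ωB97M-V/def2-TZVP//B3LYP-D3(BJ)/def2-SVP in the gas phase, energies are told in electronic energy and a barrier is measured from the separated molecules, save where something else is named. On the order of the two members, the blind forecast that the cyanomethyl member would have the lower barrier holds: the barrier in electronic energy above the separated molecules at ωB97M-V/def2-TZVP//B3LYP-D3(BJ)/def2-SVP in the gas phase for the cyanomethyl member, 14.6 kcal/mol, is lower than that for the ethoxy member, 18.6 kcal/mol. The blind forecast of 3.0 kcal/mol for the gap by which the cyanomethyl member would lie below the other, both barriers taken in electronic energy above the separated molecules at ωB97M-V/def2-TZVP//B3LYP-D3(BJ)/def2-SVP in the gas phase, came out 1.0 kcal/mol too small, which counts as a hit. Side by side in the calculation, the barrier in electronic energy above the separated molecules at ωB97M-V/def2-TZVP//B3LYP-D3(BJ)/def2-SVP in the gas phase of the ethoxy member lies 4.0 kcal/mol above that of the cyanomethyl member.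

What do the two transition states look like? The bond N1-C5 stands at the carbon that carries the changed group. C9-C6 is then the one to set beside it. By bond order is meant the Wiberg bond order in the IAO basis, at B3LYP-D3(BJ)/def2-SVP. At the transition state of the ethoxy member, C9-C6 and N1-C5 are about equally far along. C9-C6 and N1-C5 are about equally far along at the transition state of the cyanomethyl member. Along the path, the transition state is early in both members. Between the members, the two members are about the same in the mean share of their change in bond order that the two forming bonds have made, the share of its change in bond order that C9-C6 has made, the share of its change in bond order that N1-C5 has made and the synchronicity, all at the transition state.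

Where does each path end? The ethoxy member closes to `CCO[C@@H]1N=NC(C)(C)C1(C)C` and the cyanomethyl member to `CC1(C)N=N[C@@H](CC#N)C1(C)C`. As computed, the reaction energy in electronic energy between the separate, relaxed molecules of the two sides at ωB97M-V/def2-TZVP//B3LYP-D3(BJ)/def2-SVP in the gas phase for the cyanomethyl member, -41.6 kcal/mol, and that for the ethoxy member, -41.4 kcal/mol, are about the same.

How far does the effect hang on the level of theory? The barrier in electronic energy above the separated molecules at B3LYP-D3(BJ)/def2-SVP in the gas phase for the cyanomethyl member, 10.6 kcal/mol, is lower than that for the ethoxy member, 14.3 kcal/mol.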